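Student: What numbers can the barrier of this step be quoted as?

Tutor: Begin with the drawing: `c1(CCc2c3c(cnc[n:9]3)c(=O)[nH]c2)ccccc1.[Br:4][CH2:3]C=C>>O=c1c2c(c(c[nH]1)CCc1ccccc1)[n+:9]([CH2:3]C=C)cnc2.[Br-:4]`. The reacting atom N9 is a ring nitrogen with two neighbours: a ring carbon that lies between the two nitrogens of its ring, and a ring-fusion carbon. The next carbon round from that fusion carbon carries the phenylethyl chain. In the allyl bromide, C3 bears Br4 and a vinyl group. In the product, N9 carries a positive formal charge and bromide stands as an anion. The bond N9-C3 forms and the bond C3-Br4 breaks. What happens here is an SN2 attack on an alkyl halide by a pyridine-type ring nitrogen.

Two questions are open. What happens to the number when the kind of energy changes? And what happens to it when the count begins somewhere else?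

Take one setting to begin with: numbers mean gas-phase electronic energy, counted from the separated molecules, save where noted. A neural network potential named OrbMol v2 supplied both energies and geometries. In the calculation, the step has a barrier that comes to 30.2 kcal/mol in electronic energy above the isolated molecules. The barrier is that of one starting conformer.

Now turn to the kind of energy. The treatment of low modes after Grimme gives each vibration an entropy between that of a harmonic oscillator and that of a free rotor, the softer the vibration the closer to the rotor, while zero-point energy and enthalpy stay harmonic. The barrier from the separated molecules climbs by 14.9 kcal/mol when free energy (Grimme's treatment of low modes, 1 atm and 298 K) is used instead of electronic energy. The step then has a barrier that comes to 45.1 kcal/mol in free energy above the separated molecules.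

The second question concerns the zero. With two partners, the count can begin at the molecules apart or at the pair that they form. Counting from the complex of both partners instead of the separate molecules puts 6.6 kcal/mol on the electronic barrier. The step here has a barrier that comes to 36.8 kcal/mol in electronic energy above the complex of the two partners. Its counterpart is a barrier that comes to 38.6 kcal/mol in free energy above the two partners' complex. The potential aims to copy ωB97M-V in def2-TZVPD.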